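Look at the board: `CC(C)(C)[C@@H:9]([CH:8]=[CH2:5])[S:4][C:2]#[N:3]>>CC(C)(C)/[CH:9]=[CH:8]\[CH2:5][N:3]=[C:2]=[S:4]`. The forecaster thought of a cyclic array first, with C9, C8, C5, N3, C2 and S4 in one ring.

You can read the rest off the drawing yourself. C9 carries the tert-butyl group and the sulfur S4. S4 is joined to C2 of the cyano group, and C8 and C5 make up the terminal alkene. N3-C5 forms and S4-C9 breaks. C2-S4 rises to a double bond, and N3-C2 drops to a double bond. At the other end of the ring, C9-C8 rises to a double bond and C8-C5 drops to a single bond.

As drawn, from left to right, this step is a [3,3]-sigmatropic rearrangement of an allylic cyanate or thiocyanate to an isocyanate or isothiocyanate.

What would the groups do to all this? The forecaster reasoned that the tert-butyl group on C9 should stabilise positive character at C9 as the long, weak carbon-sulfur bond stretches. It expected the breaking bond to be well elongated and the forming nitrogen-carbon bond to be still long, since nitrogen would be bonding to a primary terminus with no stabilising group. The S4-C9 distance should then be noticeably longer than the N3-C5 distance.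

And the height of the climb? The forecaster thought that delivering the cis alkene would cost energy and push the barrier upward slightly. It reasoned that this cost would also draw the transition state toward the product side, and that the driving force of turning a thiocyanate into an isothiocyanate would keep it roughly balanced. The forecaster judged that the cyclic array, the secondary allylic carbon losing sulfur and the cis alkene would fix the height of the barrier. The forecaster concluded that the transition state should be central, and it guessed a figure for the barrier and a length for each of the two bonds.

Now open the calculation, and start with the energy. You need the convention in your head: what follows is electronic energy with zero-point energy at ωB97M-V/def2-TZVP on geometries from B3LYP-D3(BJ)/def2-SVP in the gas phase wherever nothing else is named, with each barrier counted from the minimum at the reactant end of the path. How high is the climb, then? The calculation gives a barrier of 25.1 kcal/mol in electronic energy with zero-point energy above the minimum at the reactant end of the path at ωB97M-V/def2-TZVP//B3LYP-D3(BJ)/def2-SVP in the gas phase. The blind forecast of 27.0 kcal/mol for the barrier in electronic energy with zero-point energy above the minimum at the reactant end of the path at ωB97M-V/def2-TZVP//B3LYP-D3(BJ)/def2-SVP in the gas phase came out 1.9 kcal/mol too high, which counts as a hit. Next comes a reaction energy in electronic energy with zero-point energy between the minima at the two ends of the path at ωB97M-V/def2-TZVP//B3LYP-D3(BJ)/def2-SVP in the gas phase that comes to -3.5 kcal/mol.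

Now the geometry. Take the bond that breaks. Along the computed path you meet S4-C9 measuring 1.90 Å at the reactant end of the path, then S4-C9 measuring 2.70 Å at the transition state. The forecast of 2.55 Å for S4-C9 came out 0.15 Å too short, which counts as a hit.

What about the bond that forms? Here you meet N3-C5 measuring 1.44 Å at the product end of the path, set against N3-C5 measuring 2.16 Å at the transition state. The forecast of 2.25 Å for N3-C5 came out 0.09 Å too long, which counts as a hit.

To look inside the array you need one more convention: the charges are IAO charges and the bond orders are of Wiberg's kind, in the IAO basis, at B3LYP-D3(BJ)/def2-SVP. The two bonds at the heart of the step show a bond order of 0.29 for N3-C5 at the transition state and a bond order of 0.27 for S4-C9. The cyano end has a bond order of 1.51 for C2-S4 and a bond order of 2.41 for N3-C2. The alkene end has a bond order of 1.49 for C9-C8 and a bond order of 1.45 for C8-C5.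

What happens to the charge on the two heteroatoms? Sulfur gives you S4 with a charge of 0.21 e at the reactant end of the path, then S4 with a charge of -0.04 e at the transition state. Nitrogen gives you N3 with a charge of -0.23 e at the reactant end of the path, then N3 with a charge of -0.30 e at the transition state.

And the motion over the top? The optimised structure has a single imaginary frequency of 252i cm-1. Of the stretching of the two forming and breaking bonds in the imaginary mode, N3-C5 makes up 75%. Along the path the bonds change in one stage.

How far has each bond travelled? As for the sequence, along the path S4-C9 changes before N3-C5. N3-C5 stands at 30% of its change in bond order at the transition state, while S4-C9 stands at 70% of its change in bond order. At the transition state, S4-C9 is further along than N3-C5. The two forming and breaking bonds have made 50% of their change in bond order on average at the transition state.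

One question remains, the position of the saddle along the path. The blind forecast that the transition state would be central holds: the transition state is central.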